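Bonds to make and break, read off `[CH3:6][OH:1].C[C:9](C)=[N:5]c1ccncc1>>[CH2:6]=[O:1].C[CH:9](C)[NH:5]c1ccncc1`: H6-C9 and H1-N5 are the two that form, H6-C6 and O1-H1 the two that break. The step drawn here, read from left to right, is an uncatalysed transfer of two hydrogens from an alcohol to an imine.

The alcohol is methanol, `[CH3:6][OH:1]`, with one carbon, C6, and one oxygen, O1. C6 carries three hydrogens. One of them, H6, belongs to a bond that changes; the other two stay on C6 from left to right. O1 is bonded to C6 and to the hydrogen H1.

The imine is `C[C:9](C)=[N:5]c1ccncc1`. Its carbon, C9, carries two methyl groups and no hydrogen, and its double bond runs to N5. N5 carries no hydrogen either; its remaining substituent is a pyridine ring. That ring is six-membered, with five carbons and one nitrogen, and N5 is attached at the ring carbon opposite the ring nitrogen. The ring bonds stand outside the list of changes, and so do the bonds from C9 to its methyl groups.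

Hydrogen bookkeeping: H6 leaves C6 and ends on C9, a passage from carbon to carbon. H1 leaves O1 and ends on N5, a passage from oxygen to nitrogen. Both molecules are neutral as drawn, with no formal charge on any atom, and the scheme holds these two molecules alone.

Two further bonds change order and stay in place: C6-O1 rises to a double bond, and C9-N5 drops to a single bond.

On the right stand formaldehyde, `[CH2:6]=[O:1]`, and the amine `C[CH:9](C)[NH:5]c1ccncc1`. In formaldehyde, C6 keeps two hydrogens and O1 bears none. In the amine, C9 now bears the former H6 beside its two methyl groups, and N5 bears the former H1 beside the pyridine ring.

Counted from the separated molecules; in this class two molecules meet at the saddle point; all at B3LYP-D3(BJ)/def2-SVP, geometries and harmonic frequencies too, as ideal gases at 298.15 K and 1 atm each. Added here are the changes in zero-point energy and thermal enthalpy and the entropy term, which is minus the temperature times the change in entropy. A correction of +13.2 kcal/mol leads from 19.8 kcal/mol in electronic energy to 33.0 kcal/mol in free energy. By itself the entropy term is +15.3 kcal/mol: two molecules that moved freely are one unit at the saddle point, and that motion is now vibration. In the 76 reactions counted for this class the median correction is +10.6 kcal/mol, four in five from +10.0 kcal/mol to +12.3 kcal/mol; here it lies over that range. What to try on a further reaction of the class: add 10.6 kcal/mol, allow a margin of 1.7 kcal/mol; at least four cases in five stayed inside that. This reaction's own sum, 30.4 kcal/mol, misses the computed 33.0 kcal/mol by 2.6 kcal/mol: outside the margin.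

How often such an estimate holds was counted on some computed cases of the class; for further cases it may hold less often.

With the geometries unchanged, a better level, ωB97M-V/def2-TZVP, gives this step an electronic barrier of 31.5 kcal/mol.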